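Question: which bonds have to be made and broken in `Clc1ccccc1[C:4]#[N+:8][O-:1].COC(=O)[C:3]#[C:2]C(F)(F)F>>COC(=O)[c:3]1[c:4](-c2ccccc2Cl)[n:8][o:1][c:2]1C(F)(F)F`, and what does the calculation say of this step and of a further step of its class?

The step drawn here, read from left to right, is a 1,3-dipolar cycloaddition of a nitrile oxide to an alkyne.

Two bonds have to be made, C4-C3 and O1-C2, and each joins one reactant to the other. Of the bonds drawn in the reactants, none breaks outright. On the left stands the nitrile oxide `[O-:1][N+:8]#[C:4]c1ccccc1Cl`. In it C4 is triple-bonded to N8, N8 carries a formal positive charge, and O1, bonded to N8, carries a formal negative charge. C4 also bears a chlorophenyl ring, with the chlorine on the ring carbon next to the one bonded to C4. The partner is the alkyne `COC(=O)[C:3]#[C:2]C(F)(F)F`, whose triple bond joins C3 and C2. C3 bears a methyl ester group, attached through its carbonyl carbon, and C2 bears a trifluoromethyl group. As drawn, the ester-bearing C3 bonds to C4, and the trifluoromethyl-bearing C2 bonds to O1.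

On the right stands one neutral molecule, `COC(=O)[c:3]1[c:4](-c2ccccc2Cl)[n:8][o:1][c:2]1C(F)(F)F`, with a five-membered ring made up of O1, N8, C4, C3 and C2. The triple bonds C4-N8 and C3-C2 of the reactants are ring bonds in this product, and the formal charges on N8 and O1 are absent. C3 stands between C2 and C4 in the ring, and its ester group stands between the trifluoromethyl group and the chlorophenyl ring.

Only the level of the energy changes: the geometries are those of B3LYP-D3(BJ)/def2-SVP; the comparison is of electronic energies in the gas phase; a reaction energy is the difference between the separate, relaxed molecules of the two sides. From B3LYP/def2-SVP to B3LYP-D3(BJ)/def2-SVP this step's reaction energy goes from -73.8 kcal/mol to -84.1 kcal/mol: the reaction energy shifts by -10.3 kcal/mol. Over 231 counted steps of this class, the shift has its median at -7.0 kcal/mol; -8.5 kcal/mol to -5.4 kcal/mol holds eight of ten; among those counted, this step lies under that span. On a further step of the class, the class's rule gives its reaction energy at B3LYP-D3(BJ)/def2-SVP as the one at B3LYP/def2-SVP less 7.0 kcal/mol, with a margin of 1.6 kcal/mol, as far as that span reaches from the median; the margin tells how well the one level can stand in for the other in this class, not how accurate either is. On this step: -73.8 kcal/mol less 7.0 kcal/mol gives -80.8 kcal/mol, where B3LYP-D3(BJ)/def2-SVP gives -84.1 kcal/mol; the difference, 3.3 kcal/mol, is outside the margin.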